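`O=[C:2]=[CH:9]Br.C[CH:6]=[O:5]>>C[C@H:6]1[C@@H:9](Br)[C:2](=O)[O:5]1`

`O=[C:2]=[CH:9]Br.C1CC1[CH:6]=[O:5]>>O=[C:2]1[C@@H:9](Br)[C@@H:6](C2CC2)[O:5]1`

One class holds both reactions shown: taken from left to right as drawn, either one is a [2+2] cycloaddition of a ketene with a carbonyl compound to a beta-lactone.

The single change between the methyl member and the cyclopropyl member is the group on C6: a methyl group in the methyl member, a cyclopropyl group in the cyclopropyl member. The left-hand side of each reaction holds two separate molecules, the ketene with bromine on C9 and an aldehyde whose carbonyl carbon is C6 and whose carbonyl oxygen is O5. The right-hand side of each reaction is one molecule, a beta-lactone with a four-membered ring. Two bonds are new on the right-hand side: C9-C6 and C2-O5. The C9-C2 double bond of the ketene drops to a single bond, and the C6-O5 double bond of the aldehyde drops to a single bond. The changed group sits directly on C6, an atom whose bonds change, on both sides: on the aldehyde carbon at the left, on the ring carbon at the right.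

The four numbers rest on the structures optimised at B3LYP-D3(BJ)/def2-SVP, on which the harmonic frequencies are computed at the same level; lower means further towards the negative; at 1.0 kcal/mol or less apart, two reaction energies are too close to call; either member's reaction energy is a difference between the separate, relaxed molecules of the two sides: right-hand side less left-hand side; what is compared throughout is the reaction energy at B3LYP-D3(BJ)/def2-SVP in the gas phase; each free energy is that of ideal gases at 1 atm and 298.15 K; both reactions join two molecules into one; the entropy lost with the free motion of two molecules enters only the free energy, with a plus sign.

The reaction energies in electronic energy are -36.1 kcal/mol (the methyl member) and -33.1 kcal/mol (the cyclopropyl member); the methyl member's reaction energy is the lower of the two, by 3.0 kcal/mol.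

In free energy, -17.9 kcal/mol is computed as the reaction energy of the methyl member, -15.3 kcal/mol as that of the cyclopropyl member; the two differ by 2.6 kcal/mol, with the methyl member the lower.

Run the cyclopropyl member's reaction forwards and the methyl member's backwards, on paper: the energy of that exchange is the cyclopropyl member's reaction energy less the methyl member's.

As the kind of energy changes, the methyl member's reaction energy shifts by +18.2 kcal/mol, the cyclopropyl member's by +17.8 kcal/mol; with its sign, the difference is +3.0 kcal/mol before and +2.6 kcal/mol after the change, 0.4 kcal/mol apart.

The count for this class covers 461 pairs built from 357 reactions: the median sizes are 18.1 kcal/mol for the shift of a reaction energy and 0.3 kcal/mol for the change of a difference; in eight pairs out of ten the change stays at 0.7 kcal/mol or less; a lower member can be named in electronic energy in 393 pairs: in free energy the same member is lower in 378, the other in none, and the call is too close in 15; that count includes this pair.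

For one more pair from the class, take the difference as it stands in electronic energy and use that value in free energy: eight pairs out of ten stay within 0.7 kcal/mol; the lower member stays the lower in 378 of 393 pairs that can be ranked; one reaction energy alone shifts by 18.1 kcal/mol in the median, at least double the 0.3 kcal/mol of a difference; the accuracy of the harmonic treatment is not what these counts test.

The rule, applied to this pair, misses by 0.4 kcal/mol, within the 0.7 kcal/mol allowed; the methyl member stays the lower member, in electronic energy and in free energy.

How often such an estimate holds was counted on some computed cases of the class; for further cases it may hold less often.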